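Exam question: how high is the barrier of the step below, and on what does that number depend?

The bond to be made in `CC[C:6]#[N+:8][CH-:1]/[C:7](C)=[N:4]/c1ccc(Br)cc1>>CC[c:6]1[n:8][cH:1][c:7](C)[n:4]1-c1ccc(Br)cc1` is C6-N4, and the drawing breaks none. C6 carries the ethyl group and is drawn triply bonded to N8. N4 carries the bromophenyl group and is drawn doubly bonded to C7. N8 bears the formal positive charge and C1 the formal negative charge, and the product bears neither. In the same step, C7-N4 drops to a single bond, C1-C7 rises to a double bond, and C6-N8 goes from a triple to a double bond in the drawn product. The product has a ring of five members.

The step drawn here, read from left to right, is a ring closure of a C-imidoyl nitrile ylide to an imidazole.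

How high does the saddle point stand above the reactant minimum? How far does that figure move with the kind of energy, with the level and with the medium?

The level is ωB97M-V/def2-TZVP//B3LYP-D3(BJ)/def2-SVP in the gas phase, the energies are given in electronic energy and a barrier is counted from the minimum at the reactant end of the path, unless something else is named. Starting from the bare electronic energy, the calculation gives a barrier of 0.7 kcal/mol in electronic energy above the minimum at the reactant end of the path at ωB97M-V/def2-TZVP//B3LYP-D3(BJ)/def2-SVP in the gas phase. Zero-point energy is the next term, and the step shows a barrier of 0.5 kcal/mol in electronic energy with zero-point energy above the minimum at the reactant end of the path at ωB97M-V/def2-TZVP//B3LYP-D3(BJ)/def2-SVP in the gas phase. Enthalpy brings a barrier of 0.0 kcal/mol in enthalpy above the minimum at the reactant end of the path at ωB97M-V/def2-TZVP//B3LYP-D3(BJ)/def2-SVP in the gas phase. The harmonic treatment of free energy yields a barrier of 1.9 kcal/mol in free energy (harmonic, 1 atm) above the minimum at the reactant end of the path at ωB97M-V/def2-TZVP//B3LYP-D3(BJ)/def2-SVP in the gas phase. On the geometry's own level, at B3LYP-D3(BJ)/def2-SVP in the gas phase, free energy (harmonic, 1 atm) in place of electronic energy raises the barrier, counted from the minimum at the reactant end of the path, by 1.2 kcal/mol. The treatment of the low modes comes next, with a barrier of 1.3 kcal/mol in free energy (low modes after Grimme, 1 atm) above the minimum at the reactant end of the path at ωB97M-V/def2-TZVP//B3LYP-D3(BJ)/def2-SVP in the gas phase.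

The standard state of a free energy names the concentration or pressure to which that free energy refers. With the molar standard state, the harmonic treatment yields a barrier of 1.9 kcal/mol in free energy (harmonic, 1 M) above the minimum at the reactant end of the path at ωB97M-V/def2-TZVP//B3LYP-D3(BJ)/def2-SVP in the gas phase. With that same standard state, the low-mode treatment yields a barrier of 1.3 kcal/mol in free energy (low modes after Grimme, 1 M) above the minimum at the reactant end of the path at ωB97M-V/def2-TZVP//B3LYP-D3(BJ)/def2-SVP in the gas phase.

Now the level: the structures stay, and the energies are taken anew. One set of structures, the saddle point and the minima on both sides as optimised at B3LYP-D3(BJ)/def2-SVP, gives a barrier in electronic energy above the minimum at the reactant end of the path in the gas phase of 1.1 kcal/mol at B3LYP-D3(BJ)/def2-SVP, 0.9 kcal/mol at B3LYP-D3(BJ)/6-31G(d), 1.9 kcal/mol at M06-2X/def2-TZVP and 0.7 kcal/mol at ωB97M-V/def2-TZVP. Taking the shifts one at a time, set against B3LYP-D3(BJ)/def2-SVP, B3LYP-D3(BJ)/6-31G(d)//B3LYP-D3(BJ)/def2-SVP moves the barrier, counted from the minimum at the reactant end of the path, by 0.2 kcal/mol: the two values count as about the same; both barriers are in electronic energy in the gas phase. In the same way, set against B3LYP-D3(BJ)/def2-SVP, M06-2X/def2-TZVP//B3LYP-D3(BJ)/def2-SVP moves the barrier, counted from the minimum at the reactant end of the path, by 0.8 kcal/mol: the two values count as about the same; both barriers are in electronic energy in the gas phase.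

Solvent comes last. At B3LYP-D3(BJ)/def2-SVP, in electronic energy, a conductor-like polarizable continuum model of acetonitrile in place of the gas phase moves the barrier, counted from the minimum at the reactant end of the path, by 0.9 kcal/mol: the two values count as about the same. Turning to the other solvent, at B3LYP-D3(BJ)/def2-SVP, in electronic energy, a conductor-like polarizable continuum model of toluene in place of the gas phase moves the barrier, counted from the minimum at the reactant end of the path, by 0.5 kcal/mol: the two values count as about the same. Finally, at B3LYP-D3(BJ)/def2-SVP, in electronic energy, the SMD (solvation model based on density) continuum model of toluene in place of the gas phase moves the barrier, counted from the minimum at the reactant end of the path, by 0.6 kcal/mol: the two values count as about the same.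

The step has a reaction energy of -62.3 kcal/mol in electronic energy between the minima at the two ends of the path at ωB97M-V/def2-TZVP//B3LYP-D3(BJ)/def2-SVP in the gas phase. The step also shows a reaction energy of -54.9 kcal/mol in electronic energy between the minima at the two ends of the path at B3LYP-D3(BJ)/def2-SVP in the gas phase.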